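On first sight of `C[SiH2:2][CH2:9][CH:5](F)[F:6]>>C[SiH2:2][F:6].F[CH:5]=[CH2:9]`, the eye goes to a silicon atom and to a fluorine that it is not yet bonded to. As drawn, from left to right, this step is a four-centre beta-elimination of a 2-substituted ethylsilane. Si2 carries a methyl group and two hydrogens and is joined to the methylene carbon C9. C9 is joined to C5, which bears one hydrogen and two fluorines, and only F6 leaves. As drawn, Si2-C9 and C5-F6 break, Si2-F6 forms and C9-C5 rises to a double bond. One product keeps Si2 with its methyl group and takes up F6, and the other keeps C9 and C5 with the fluorine that stays behind.

From these structures the forecaster reasoned that silicon would be the key player. It reasoned that silicon would readily expand its coordination. The forecaster pictured the fluorine approaching silicon in a bridging fashion while still attached to C5. The forecaster argued that a cyclic transition state would bring angular distortion at silicon and partial rupture of two bonds at once. It judged that the barrier should lie above that of a simple ionic fluoride shift and below that of a neutral four-centre elimination in a carbon-only system. The forecaster expected the silicon-carbon bond to be clearly stretched at the transition state. It expected the silicon-fluorine bond to stand well past the product distance yet clearly formed. The forecaster judged bond breaking and bond making to be comparably advanced. It concluded that the transition state would be central.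

The energies come first, and then the geometry. Here the level is ωB97M-V/def2-TZVP//B3LYP-D3(BJ)/def2-SVP in the gas phase, energies are told in electronic energy and a barrier is measured from the minimum at the reactant end of the path, save where something else is named. Between the two ends of the path the calculation gives a -9.7 kcal/mol reaction energy at ωB97M-V/def2-TZVP//B3LYP-D3(BJ)/def2-SVP in the gas phase, in electronic energy, between the minima at the two ends of the path. How high is the climb? It comes out as a barrier of 38.3 kcal/mol at ωB97M-V/def2-TZVP//B3LYP-D3(BJ)/def2-SVP in the gas phase, in electronic energy, above the minimum at the reactant end of the path. The blind forecast of 36.0 kcal/mol for the barrier in electronic energy above the minimum at the reactant end of the path at ωB97M-V/def2-TZVP//B3LYP-D3(BJ)/def2-SVP in the gas phase turned out 2.3 kcal/mol too low.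

What, then, are the lengths of the bonds around silicon? For the bond that silicon gives up, the optimised structures have Si2-C9 at 1.91 Å at the reactant end of the path and then Si2-C9 at 2.14 Å at the transition state. The forecast of 2.28 Å for Si2-C9 turned out 0.14 Å too long, which counts as a hit. For the contact of fluorine with silicon, the geometries offer Si2-F6 at 1.64 Å at the product end of the path and Si2-F6 at 1.88 Å at the transition state. The forecast of 2.02 Å for Si2-F6 turned out 0.14 Å too long, which counts as a hit. Of the remaining bond, the computed structures show C5-F6 at 1.37 Å at the reactant end of the path and then C5-F6 at 1.91 Å at the transition state.

Lengths alone leave open how the electrons are shared out at the saddle point, so two further measures come in. The bond orders are of Wiberg's kind, in the IAO basis and the charges are IAO charges, at B3LYP-D3(BJ)/def2-SVP. Silicon carries 0.79 e on Si2 at the reactant end of the path and then 0.95 e on Si2 at the transition state. The atom in transit, F6, carries -0.31 e on F6 at the reactant end of the path and then -0.52 e on F6 at the transition state.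

The bond orders of the three drawn changes stand as Si2-F6 with a bond order of 0.36, Si2-C9 with a bond order of 0.50 and C5-F6 with a bond order of 0.29. The carbon backbone shows C9-C5 with a bond order of 1.34.

How far has each bond come on its way? Si2-F6 has covered 51% of the way to its product bond order. Si2-C9 has covered 44% of the way to its product bond order. C5-F6 has covered 68% of the way to its product bond order. At the transition state, C5-F6 is further along than Si2-C9. Along the path the bonds change in one stage. The three forming and breaking bonds have made 54% of their change in bond order on average at the transition state. The blind forecast that the transition state would be central holds: the saddle point is central.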